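The step as drawn is `CC[C:8](=O)[O:1]/[CH:4]=[N:5]/C[Si](C)(C)C>>CC[C:8](=O)[N:5](C[Si](C)(C)C)[CH:4]=[O:1]`. The propanoyl carbon C8 carries the ethyl group and a carbonyl oxygen, and it is bonded to O1. O1 sits on C4, a carbon with one hydrogen that is double-bonded to N5, and N5 carries the trimethylsilylmethyl group. As drawn, from left to right, this step is a Mumm rearrangement. N5-C8 forms and O1-C8 breaks, C4-N5 drops to a single bond and C4-O1 rises to a double bond. In the product N5 bears the propanoyl group, the formyl group and the trimethylsilylmethyl group.

The forecaster pictured a tight cyclic arrangement of O1, C4, N5 and C8 at the saddle point. It reasoned that the nitrogen lone pair would have to reach a carbonyl carbon held close by. It argued that the leaving oxygen would stay on C4 and that no charge could be relieved by departure. The forecaster concluded that the climb would be a costly one. The forecaster reasoned that trading a carbon-nitrogen double bond for a carbon-oxygen double bond would stabilise the system strongly. It thought that amide conjugation between N5 and C8 would be worth more than ester conjugation with O1. It assumed that sharing one nitrogen lone pair between two carbonyls would dilute that gain somewhat. The forecaster judged that the step would release energy overall.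

What remains is to put energies on the step. The level is ωB97M-V/def2-TZVP//B3LYP-D3(BJ)/def2-SVP in the gas phase, the energies are given in electronic energy and a barrier is counted from the reactant at its lowest located minimum, unless something else is named. For the climb to the saddle point, the calculation arrives at a barrier of 23.8 kcal/mol in electronic energy above the reactant at its lowest located minimum at ωB97M-V/def2-TZVP//B3LYP-D3(BJ)/def2-SVP in the gas phase. The blind forecast of 36.0 kcal/mol for the barrier in electronic energy above the reactant at its lowest located minimum at ωB97M-V/def2-TZVP//B3LYP-D3(BJ)/def2-SVP in the gas phase was 12.2 kcal/mol too high.

The count can also open elsewhere. The minimum at the reactant end of the path is a starting point of its own, and from it the calculation has a barrier of 19.1 kcal/mol in electronic energy above the minimum at the reactant end of the path at ωB97M-V/def2-TZVP//B3LYP-D3(BJ)/def2-SVP in the gas phase.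

Next comes the choice of functional and basis set. On the geometries optimised at B3LYP-D3(BJ)/def2-SVP, the saddle point's and those of the minima on both sides, the barrier in electronic energy above the reactant at its lowest located minimum in the gas phase comes to 21.4 kcal/mol at B3LYP-D3(BJ)/def2-SVP, 26.3 kcal/mol at M06-2X/6-31G(d), 22.0 kcal/mol at PBE0-D3(BJ)/def2-TZVP, 23.5 kcal/mol at ωB97X-D/def2-SVP and 23.8 kcal/mol at ωB97M-V/def2-TZVP. Taking these one at a time, with B3LYP-D3(BJ)/def2-SVP as the reference, M06-2X/6-31G(d)//B3LYP-D3(BJ)/def2-SVP gives a barrier, counted from the reactant at its lowest located minimum, that is 4.9 kcal/mol higher, in electronic energy in the gas phase. The next comparison has the same form: with B3LYP-D3(BJ)/def2-SVP as the reference, ωB97X-D/def2-SVP//B3LYP-D3(BJ)/def2-SVP gives a barrier, counted from the reactant at its lowest located minimum, that is 2.1 kcal/mol higher, in electronic energy in the gas phase. In the third, with B3LYP-D3(BJ)/def2-SVP as the reference, PBE0-D3(BJ)/def2-TZVP//B3LYP-D3(BJ)/def2-SVP moves the barrier, counted from the reactant at its lowest located minimum, by no more than 0.6 kcal/mol, in electronic energy in the gas phase: the two values count as about the same.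

Continuum solvent models come last. At B3LYP-D3(BJ)/def2-SVP, in electronic energy, a conductor-like polarizable continuum model of acetonitrile in place of the gas phase moves the barrier, counted from the reactant at its lowest located minimum, by 0.2 kcal/mol: the two values count as about the same; at B3LYP-D3(BJ)/def2-SVP, in electronic energy, the SMD (solvation model based on density) continuum model of acetonitrile in place of the gas phase moves the barrier, counted from the reactant at its lowest located minimum, by 0.4 kcal/mol: the two values count as about the same. The other solvent completes the set: at B3LYP-D3(BJ)/def2-SVP, in electronic energy, a conductor-like polarizable continuum model of toluene in place of the gas phase moves the barrier, counted from the reactant at its lowest located minimum, by 0.0 kcal/mol: the two values count as about the same; at B3LYP-D3(BJ)/def2-SVP, in electronic energy, the SMD (solvation model based on density) continuum model of toluene in place of the gas phase moves the barrier, counted from the reactant at its lowest located minimum, by 0.5 kcal/mol: the two values count as about the same.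

The step closes with a reaction energy that comes to -14.9 kcal/mol in electronic energy between the reactant and the product, each at its lowest located minimum at ωB97M-V/def2-TZVP//B3LYP-D3(BJ)/def2-SVP in the gas phase. The blind forecast of -17.0 kcal/mol for the reaction energy in electronic energy between the reactant and the product, each at its lowest located minimum at ωB97M-V/def2-TZVP//B3LYP-D3(BJ)/def2-SVP in the gas phase was 2.1 kcal/mol too low. The path itself has a reaction energy that comes to -18.0 kcal/mol in electronic energy between the minima at the two ends of the path at ωB97M-V/def2-TZVP//B3LYP-D3(BJ)/def2-SVP in the gas phase. It also carries a reaction energy that comes to -20.7 kcal/mol in electronic energy between the minima at the two ends of the path at B3LYP-D3(BJ)/def2-SVP in the gas phase.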